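Which bonds have to be made and broken, and between which of the labelled atoms, on the way through `C[C:2]1=[CH:7][C:5](=O)[C@:1]1(C)c1ccncc1>>C/[C:2]([CH:7]=[C:5]=O)=[C:1](/C)c1ccncc1`?

As drawn, from left to right, this step is an electrocyclic ring opening of a cyclobutenone to a vinylketene.

Which bond is lost? The single bond C5-C1 breaks, and it is the only bond that breaks. No bond forms between atoms that stand apart in the reactant, and the remaining changes all fall on bonds that are already there.

What happens to those bonds? C5-C7 rises to a double bond. C2-C1 rises to a double bond. C7-C2 drops to a single bond. The carbon-carbon double bond of the reactant has thus moved from C7-C2 to C2-C1, and C5 keeps its double bond to oxygen and has a double bond to C7 besides.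

What does the reactant look like? The molecule `C[C:2]1=[CH:7][C:5](=O)[C@:1]1(C)c1ccncc1` is built on a four-membered ring of carbon atoms with a ketone group in it. Going round that ring one meets C1, C2, C7 and C5, and then C1 again.

What does each of these atoms carry? C5 carries the carbonyl oxygen and has no other substituent. C7 carries one hydrogen. C2 carries a methyl group. C1 carries two groups, a methyl group and a pyridine ring, which is joined through the ring carbon opposite its nitrogen. With C2 and C5 as its other neighbours, C1 has four different groups on it and is a stereocentre in the reactant.

Where do these groups stand next to the changing bonds? C5-C1 and C2-C1 meet at C1, and the pyridine ring and one methyl group are attached directly to that atom. The carbonyl oxygen stands on the other end of C5-C1.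

What does the product look like? The molecule `C/[C:2]([CH:7]=[C:5]=O)=[C:1](/C)c1ccncc1` is an open chain and an isomer of the reactant. From the oxygen the chain runs through C5 and C7 to C2, and C2 is doubly bonded to C1. Every group stays on its atom: the hydrogen on C7, the methyl group on C2, and the methyl group and the pyridine ring on C1. The pyridine ring has none of its own bonds on the list of changes.

How far a bond has come means the share that it has made of its change in Wiberg bond order between the path's two ends; energies are electronic, at B3LYP-D3(BJ)/def2-SVP, in the gas phase, counted from the minimum at the reactant end of the path.

The barrier comes to 24.7 kcal/mol, the reaction energy to -0.2 kcal/mol.

At the saddle point C5-C1 measures 2.17 Å (bond order 0.35).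

The 632 steps of its class, computed alike, have a median of 59% for how far the breaking bond has come at the saddle point, and eight of ten lie between 56% and 63%; here it is 63%: this step lies at the upper edge of that span.

Cut in two at their median reaction energy, -1.5 kcal/mol, these steps part so: the half with the lower reaction energies has its saddle points at a median of 58%, the other half at 60%: in this class the bonds have come less far at the saddle points of the steps with the lower reaction energies; this step is of the half with the higher reaction energies.

Over 87 classes computed alike the classes' saddle points lie at a median of 27% in the most downhill third of the classes, by their median reaction energies (-107.9 kcal/mol to -31.5 kcal/mol), of 39% in the middle third and of 51% in the third at the uphill end (-9.5 kcal/mol to +39.7 kcal/mol); this step's class, at -1.5 kcal/mol, stands in the last third; for related steps textbooks know this direction, the more downhill the earlier the saddle point, as the Hammond postulate.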